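Take a look at the groups around the reacting atoms in `C[C:1](/[CH:2]=[N:5]/Cc1ccccc1)=[N+:6]=[N-:7]>>C[c:1]1[cH:2][n:5](Cc2ccccc2)[n:7][n:6]1`. A methyl group sits on C1, a hydrogen on C2 and a benzyl group on N5. The step drawn here, read from left to right, is a ring closure of an alpha-diazoimine to a 1,2,3-triazole.

What stands on the left? An open-chain molecule: C1 carries the diazo group, with a formal positive charge on N6 and a formal negative charge on N7, and C2 is the imine carbon, double-bonded to N5. What stands on the right? One molecule built on a five-membered ring. Which bond is new on the product side? It is N5-N7, joining the imine nitrogen to the end nitrogen of the diazo group. This new bond closes the ring, which runs C1, C2, N5, N7, N6. Which bond is gone? None: no pair of atoms bonded on the left comes apart on the right. What else do you see when you write the ring with localised bonds? N5-C2 and C1-N6 each drop to a single bond, and C2-C1 rises to a double bond. And the formal charges? You find none on the product side.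

The class is one in which one molecule becomes another; for both reaction energies the reactant side's energy is taken off the product side's: a difference between the reactant and the product, each at its lowest located minimum; geometries, harmonic frequencies and energies are all computed at B3LYP-D3(BJ)/def2-SVP in the gas phase. A correction of +2.1 kcal/mol leads from this step's reaction energy of -23.5 kcal/mol in electronic energy to -21.4 kcal/mol with zero-point energy. With the count of molecules unchanged no vibration is won from free motion or lost to it; each vibration holds zero-point energy even at absolute zero, and the correction comes from how stiff the vibrations are on either side. Over 14,077 computed steps of every class in which one molecule becomes another (up to 26 non-hydrogen atoms), the corrections have their median at 0.0 kcal/mol; -0.9 kcal/mol to +1.8 kcal/mol holds four in five; so a step of no known class is estimated by its electronic reaction energy unchanged, with 1.8 kcal/mol as the margin. The 92 steps counted for this class have their median correction at +2.1 kcal/mol, and four in five of the corrections lie between +1.8 kcal/mol and +2.5 kcal/mol; this step's own correction lies inside that range. The finer rule puts the reaction energy with zero-point energy of a further step of the class at its electronic reaction energy plus 2.1 kcal/mol, margin 0.4 kcal/mol, as far as that range reaches from the median; neither margin says how accurate a reaction energy is at this level: each measures the spread of the correction. Worked on this step, the rule by the count of molecules keeps -23.5 kcal/mol; computed: -21.4 kcal/mol; 2.1 kcal/mol apart, outside the count's margin of 1.8 kcal/mol. The class's rule on this step: -23.5 kcal/mol plus 2.1 kcal/mol gives -21.4 kcal/mol, which is the computed value to the tenth; here the class's rule comes nearer.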